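Which bonds change in this step, and what does it cost? `[Rh+2:4]<-1<-2<-3<-4(<-[c-]5([c]1(C)[c]4(C)[c]3([c]25C)C)C)([O:3]C(C(C)(C)C)=[O:6])<-[n:5]1c(C)cc(Nc2ccc(c([N+]([O-])=O)c2)F)nc1-c1cccc[cH:1]1>>[Rh+2:4]<-1<-2<-3<-4<-5(<-[c]6([c-]4(C)[c]1(C)[c]3([c]26C)C)C)(<-[O:3]=C(C(C)(C)C)[OH:6])[c:1]1c(-c2[n:5]5c(cc(Nc3cc(c(F)cc3)[N+]([O-])=O)n2)C)cccc1` As drawn, Rh4-C1 and H1-O6 form, and C1-H1 breaks. The step is a carbon-hydrogen cleavage at rhodium in which a bound carboxylate takes the hydrogen. The ligands on Rh4 at the start include pentamethylcyclopentadienyl and pivalate. Rh4 also holds N5 of the pyrimidine, and O3 of the pivalate sits on the metal while O6 stands free. The pyrimidine carries a methyl group beside N5 and, further round its ring, an amino link to a phenyl ring bearing a nitro group and a fluorine. At the start C1 touches Rh4, though the drawing shows no bond. The energies and structures come from a neural network potential, OrbMol v2. The complex carries one positive charge, and no counterion was included. Opening the carboxylate chelate comes before this step and is not in the barrier.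

A blind forecaster was given the drawing, the type of step and a note on the start, and no number. It judged the metal electron-rich yet cationic, and it reasoned that N5 held the aryl group with C1 already near Rh4, while O6 waited as a strong, well-placed base. In its view much of the usual cost, opening a chelate and bringing the arene in, had already been paid, which left the transfer of H1 through a six-membered arrangement, some twisting of the aryl-pyrimidine link and a little strain from the methyl group beside N5 against the ring methyls, and it pictured a modest barrier. It placed the saddle point early to central for the hydrogen, with the metal-carbon bond nearly complete there and O6 drawing the proton off a stretched C1-H1. It took the product for a five-membered rhodacycle carrying neutral pivalic acid through O3, with the acid hydrogen on O6. It supposed that a strong metal-aryl bond would repay the lost carbon-hydrogen bond and the weakened hold of the oxygen, leaving the step slightly downhill.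

Now for the calculation, energies first. OrbMol v2 imitates ωB97M-V/def2-TZVPD; a small network taught at this level on like steps corrected its electronic energies. Zero-point energy is left out of the electronic energies, and a hydrogen moves in this step. Numbers mean gas-phase electronic energy, counted from the starting form. The computation yields a saddle point 6.1 kcal/mol above the start. The barrier is that of one starting conformer. The guess for the barrier, 10.0 kcal/mol, proved 3.9 kcal/mol too high. The second minimum sits 9.8 kcal/mol below the first. The forecast of -3.0 kcal/mol for the end minus the start was 6.8 kcal/mol too high.

Next comes the geometry, where Rh4, C1, two carbons and N5 make up the five-membered ring of the final form. Rh4-C1 goes from 2.56 Å through 2.22 Å at the top of the barrier to 2.04 Å. On Rh4-C1 in the transition structure the forecaster said 2.20 Å, which is 0.02 Å too short. In the starting form C1-H1 is 1.10 Å, at the top of the barrier 1.33 Å. The forecast of 1.35 Å for C1-H1 at the saddle point was 0.02 Å too long. H1-O6 moves from 1.33 Å at the top of the barrier to 0.98 Å in the final form. The angle C1-H1-O6 measures 164° at the top of the barrier. Rh4-O3 moves from 2.05 Å through 2.10 Å at the top of the barrier to 2.17 Å. Rh4-N5 moves from 2.13 Å in the starting form to 2.12 Å at the top of the barrier and to 2.11 Å in the final form. At the top of the barrier the angle N5-Rh4-C1 is 77°, in the final form 79°. The angle O3-Rh4-C1 measures 101° at the top of the barrier.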